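Which bonds have to be made and broken in `CC[N+:2](=[CH2:6])[O-:4].C[C:3](C1OCCO1)=[CH2:8]>>CC[N:2]1[CH2:6][C@:3](C)(C2OCCO2)[CH2:8][O:4]1`? C6-C3 forms and O4-C8 forms, and these are the two new bonds. C6-N2 drops to a single bond, and C3-C8 drops to a single bond. N2 carries the ethyl group, C3 carries the methyl group and the dioxolane ring, and C6 and C8 are methylene ends. In the drawn product, N2, C6, C3, C8 and O4 make up a five-membered ring. As drawn, from left to right, this step is a 1,3-dipolar cycloaddition of a nitrone to an alkene.

What has to be known before any barrier can be trusted? To begin with, where the structures come from. The saddle point and the minima on both sides were optimised at B3LYP-D3(BJ)/def2-SVP in gas phase, and every other level here is a single point on those geometries. The saddle point is the exo one, and there the reacting atoms form a ring of five atoms. How high is the barrier, and how much of that number belongs to the level named with it?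

A number needs its terms: energies are given in electronic energy at B3LYP-D3(BJ)/def2-SVP in the gas phase and a barrier is counted from the separated molecules, unless something else is named. The optimised structures give a 7.7 kcal/mol barrier above the separated molecules, in electronic energy at B3LYP-D3(BJ)/def2-SVP in the gas phase. Change the basis set alone, and the calculation has a 7.7 kcal/mol barrier above the separated molecules, in electronic energy at B3LYP-D3(BJ)/6-31G(d)//B3LYP-D3(BJ)/def2-SVP in the gas phase. A different functional on that basis set brings a 9.1 kcal/mol barrier above the separated molecules, in electronic energy at M06-2X/6-31G(d)//B3LYP-D3(BJ)/def2-SVP in the gas phase. With that functional on another basis set, the saddle point carries a 14.5 kcal/mol barrier above the separated molecules, in electronic energy at M06-2X/def2-TZVP//B3LYP-D3(BJ)/def2-SVP in the gas phase. A third functional on this last basis set yields a 13.7 kcal/mol barrier above the separated molecules, in electronic energy at ωB97M-V/def2-TZVP//B3LYP-D3(BJ)/def2-SVP in the gas phase.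

Now the two ends of the step: what lies between the starting molecules and the ring product? The calculation reaches a -31.1 kcal/mol reaction energy between the separate, relaxed molecules of the two sides, in electronic energy at B3LYP-D3(BJ)/def2-SVP in the gas phase. With the change of basis set there is a -32.2 kcal/mol reaction energy between the separate, relaxed molecules of the two sides, in electronic energy at B3LYP-D3(BJ)/6-31G(d)//B3LYP-D3(BJ)/def2-SVP in the gas phase. The second functional has a -41.0 kcal/mol reaction energy between the separate, relaxed molecules of the two sides, in electronic energy at M06-2X/6-31G(d)//B3LYP-D3(BJ)/def2-SVP in the gas phase. On the other basis set it has a -32.9 kcal/mol reaction energy between the separate, relaxed molecules of the two sides, in electronic energy at M06-2X/def2-TZVP//B3LYP-D3(BJ)/def2-SVP in the gas phase. The third functional comes to a -34.5 kcal/mol reaction energy between the separate, relaxed molecules of the two sides, in electronic energy at ωB97M-V/def2-TZVP//B3LYP-D3(BJ)/def2-SVP in the gas phase.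

A sceptic still asks how far each barrier stands from the one at the geometry's own level. From B3LYP-D3(BJ)/def2-SVP to B3LYP-D3(BJ)/6-31G(d)//B3LYP-D3(BJ)/def2-SVP the barrier, counted from the separated molecules, moves by 0.0 kcal/mol: the two values count as about the same; both barriers are in electronic energy in the gas phase. Next, from B3LYP-D3(BJ)/def2-SVP to M06-2X/6-31G(d)//B3LYP-D3(BJ)/def2-SVP the barrier, counted from the separated molecules, rises by 1.4 kcal/mol; both barriers are in electronic energy in the gas phase. For the following single point, from B3LYP-D3(BJ)/def2-SVP to M06-2X/def2-TZVP//B3LYP-D3(BJ)/def2-SVP the barrier, counted from the separated molecules, rises by 6.8 kcal/mol; both barriers are in electronic energy in the gas phase. Finally, from B3LYP-D3(BJ)/def2-SVP to ωB97M-V/def2-TZVP//B3LYP-D3(BJ)/def2-SVP the barrier, counted from the separated molecules, rises by 6.0 kcal/mol; both barriers are in electronic energy in the gas phase.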